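In `O=C(c1ccoc1)[N:7]=[S@:6](c1ccccc1)[CH2:3][CH3:4]>>[CH2:4]=[CH2:3].O=C(c1ccoc1)[NH:7][S:6]c1ccccc1`, the bond H4-N7 has to be made, and the bonds H4-C4 and C3-S6 have to be broken. The step drawn here, read from left to right, is a syn elimination of a sulfilimine over five centres, the nitrogen taking the beta hydrogen, giving an alkene and a sulfenamide. The reactant, `[CH3:4][CH2:3][S@:6](=[N:7]C(=O)c1ccoc1)c1ccccc1`, is a single neutral molecule, and the drawing carries no formal charges. Its centre is S6, drawn with a defined configuration. That sulfur carries three groups: a phenyl ring, an ethyl group bound through C3, and N7, joined to it by a bond drawn double. N7 bears no hydrogen in the reactant. Its one further group is an acyl group, whose carbonyl carbon is joined to a beta carbon of a furan ring. C3 is the methylene carbon of the ethyl group, bonded to S6 and C4. C4 is the methyl carbon at the end of that group, and H4 is one of its three hydrogens. H4, C4, C3, S6 and N7 make up an unbranched chain of bonds in the reactant, and the two ends of that chain, H4 and N7, are the pair that becomes bonded. Two molecules stand on the product side. C4-C3 rises to a double bond, and C3 and C4, each now a methylene end, make up ethene, `[CH2:4]=[CH2:3]`. The other product is `O=C([NH:7][S:6]c1ccccc1)c1ccoc1`. In it, N7 bears the former H4, the acyl group and S6, the sulfur-nitrogen bond is drawn single, and S6 bears the phenyl ring and N7 alone, with no stereocentre drawn.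

One level throughout, B3LYP-D3(BJ)/def2-SVP, geometries and harmonic frequencies included; 298.15 K, an ideal gas at 1 atm; in this class one molecule passes through the saddle point; each barrier is taken from the reactant at its lowest located minimum. To the electronic barrier are added the changes in zero-point energy and thermal enthalpy and the entropy term, which is minus the temperature times the change in entropy. This step's correction, -3.9 kcal/mol, is the barrier in free energy, 19.9 kcal/mol, less the electronic barrier, 23.8 kcal/mol. -3.6 kcal/mol is the median correction over 95 of the class's steps, and -4.2 kcal/mol to -3.1 kcal/mol holds four in five of them; the step told here lies inside that range. With only the electronic barrier of a further step in hand: take off 3.6 kcal/mol, keep 0.6 kcal/mol as margin; at least four of five counted steps lay inside. What the median correction gives here, 20.2 kcal/mol, misses the computed 19.9 kcal/mol by 0.3 kcal/mol: inside the margin. On the same geometries the more reliable ωB97M-V/def2-TZVP gives this step an electronic barrier of 34.3 kcal/mol.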